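`c1ccc(O[C:3]([CH:6]=[C:4]=[O:1])=[O:8])cc1.C[CH:5]=[O:7]>>C[C@@H:5]1[O:8][C:3](Oc2ccccc2)=[CH:6][C:4](=[O:1])[O:7]1`

`COC(OC)[C:3](=[O:8])[CH:6]=[C:4]=[O:1].C[CH:5]=[O:7]>>COC(OC)[C:3]1=[CH:6][C:4](=[O:1])[O:7][C@@H:5](C)[O:8]1`

One class holds both reactions shown: taken from left to right as drawn, either one is a [4+2] cycloaddition of an alpha-oxoketene with a carbonyl compound to a 1,3-dioxin-4-one.

The single change between the two structures is the group on C3: a phenoxy group in the phenoxy member, joined through its oxygen, and a dimethoxymethyl group in the dimethoxymethyl member, joined through its central carbon. On the left-hand side of each reaction stand two molecules. One is the alpha-oxoketene, in which C3 bears the group, a double bond to O8 and a single bond to C6, while C6 is doubly bonded to C4, and C4 doubly bonded to O1. The other is acetaldehyde, in which C5 bears a methyl group and a hydrogen and is doubly bonded to O7. The right-hand side of each reaction is one molecule with a six-membered ring that holds two oxygen atoms. Its ring runs C3, C6, C4, O7, C5, O8 and back to C3. In both reactions O8-C5 forms and C4-O7 forms. O8-C3 drops to a single bond, C6-C4 drops to a single bond and C5-O7 drops to a single bond, while C3-C6 rises to a double bond. The changed group stands on C3 on both sides, an atom whose bonds change; on the right-hand side C3 is a ring atom and the group lies outside the ring. O8, an end of the new bond O8-C5, is next to C3. C4, an end of the new bond C4-O7, is two bonds from C3 by way of C6.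

Neither the kind of energy nor the level changes: each number is an electronic reaction energy at B3LYP-D3(BJ)/def2-SVP; reactants and products keep their gas-phase structures, and the solvent model is applied to these in a single-point calculation; which member has the lower, that is the more negative, reaction energy is said only for differences above 1.0 kcal/mol; right-hand side less left-hand side, taken between the separate, relaxed molecules of the two sides: that is either member's reaction energy. The phenoxy member's reaction energy in the gas phase amounts to -22.0 kcal/mol, the dimethoxymethyl member's to -29.4 kcal/mol; the dimethoxymethyl member's reaction energy is the lower of the two, by 7.4 kcal/mol. The reaction energies in a conductor-like polarizable continuum model of acetonitrile are -21.5 kcal/mol (the phenoxy member) and -28.9 kcal/mol (the dimethoxymethyl member), so that the dimethoxymethyl member lies 7.4 kcal/mol lower. Run the dimethoxymethyl member's reaction forwards and the phenoxy member's backwards, on paper: the energy of that exchange is the dimethoxymethyl member's reaction energy less the phenoxy member's. As the medium changes, the phenoxy member's reaction energy shifts by +0.5 kcal/mol, the dimethoxymethyl member's by +0.5 kcal/mol: the difference stays at -7.4 kcal/mol, the same to the tenth. Within the class (824 counted pairs from 468 reactions), a pair's difference changes by a median of 0.5 kcal/mol, against 1.7 kcal/mol for a reaction energy alone, both as sizes; in eight pairs out of ten the change is 1.1 kcal/mol or less; 551 pairs can be ranked in the gas phase, and in the conductor-like model of acetonitrile the ranking is unchanged in 502, reversed in 1 and lost, as too close, in 48; that count includes this pair. For one more pair from the class, take the difference as it stands in the gas phase and use that value in the conductor-like model of acetonitrile: eight pairs out of ten stay within 1.1 kcal/mol; the lower member stays the lower in 502 of 551 pairs that can be ranked; one reaction energy alone shifts by 1.7 kcal/mol in the median, at least double the 0.5 kcal/mol of a difference; the accuracy of the continuum model is not what these counts test. The rule holds exactly here: the difference is the same to the tenth at both settings; and the dimethoxymethyl member keeps the lower reaction energy from the gas phase to the conductor-like model of acetonitrile.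

How often such an estimate holds was counted on some computed cases of the class; for further cases it may hold less often.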